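The four-membered ring of `O=C1C[O:6][C:9]1=[CH2:3]` consists of O6, a ring methylene group, a ketone carbon and C9. C9 is bonded to O6 and to the ketone carbon, and it carries the exocyclic methylene group C3, which bears H3. The partner `[CH2:8]=[CH2:2]` is ethylene, with hydrogen alone on C2 and C8. The step is drawn as `O=C1C[O:6][C:9]1=[CH2:3].[CH2:8]=[CH2:2]>>O=C(C[O:6][CH2:2][CH3:8])[C:9]#[CH:3]`. H3 moves from C3 to C8, and C2 takes O6 from C9. The bonds C8-H3 and C2-O6 form, while C3-H3 and O6-C9 break. C9-C3 rises to a triple bond and C2-C8 drops to a single bond. The ring of six reacting atoms at the transition state runs C3, H3, C8, C2, O6, C9.

From this ring the forecaster expected a single concerted passage with one transition state and no intermediate. The cost should lie in cleaving a vinylic carbon-hydrogen bond and turning the ring alkene into an alkyne. The forecaster thought that ethylene would be a poor acceptor of hydrogen. Opening of the four-membered ring and help from the ketone should pay back part of the cost. The forecaster judged the barrier from this balance of cost and repayment. The forecaster reasoned that the transfer of H3 would be the hard part, while ring opening and formation of the new carbon-oxygen bond would be easier. It reasoned that C3-H3 should change before C8-H3, since H3 would be displaced from C3 before it was firmly bonded to C8. The forecaster judged that the transition state should sit midway between the two ends.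

The level is B3LYP-D3(BJ)/def2-SVP in the gas phase and the energies are given in electronic energy, unless something else is named; a barrier is counted from the complex of the two partners. Bond orders are Wiberg bond orders in the IAO basis. Around H3 and O6, at 4% of the stretch of the path in which the bonds change the electronic energy at B3LYP-D3(BJ)/def2-SVP in the gas phase is 65.3 kcal/mol above the complex of the two partners, with C8-H3 at 1.87 Å (bond order 0.08), C2-O6 at 2.30 Å (0.09), C3-H3 at 1.15 Å (0.81), O6-C9 at 1.39 Å (1.05). Where does the transition state lie? The transition state comes at 26% of the stretch of the path in which the bonds change. How high does it stand? The calculation gives a 94.7 kcal/mol barrier in electronic energy above the complex of the two partners at ωB97M-V/def2-TZVP//B3LYP-D3(BJ)/def2-SVP in the gas phase. Beside it stands an 89.1 kcal/mol barrier in electronic energy above the complex of the two partners at B3LYP-D3(BJ)/def2-SVP in the gas phase. The blind forecast of 48.0 kcal/mol for the barrier in electronic energy above the complex of the two partners at B3LYP-D3(BJ)/def2-SVP in the gas phase came out 41.1 kcal/mol too low. How far have the bonds come at the transition state? The blind forecast that the transition state would be central holds: judged by how far the bond changes have come at the transition state, 46% on average (under 40% early, over 60% late), the transition state is central; the per cent of the stretch says where it lies on the way, which is another measure. Do the bonds change together or one after the other? Along the path C3-H3 changes before C2-O6, and along the path O6-C9 lags behind C8-H3. For the two bonds at H3, the blind forecast that C3-H3 would change before C8-H3 along the path stays open: the calculation does not settle it. The forecast that the path would run in one stage holds: along the path the bonds change in one stage. Back at O6 and H3, at 96% of the stretch of the path in which the bonds change the electronic energy at B3LYP-D3(BJ)/def2-SVP in the gas phase is 44.7 kcal/mol above the complex of the two partners, with C8-H3 at 1.09 Å (bond order 0.93), C2-O6 at 1.53 Å (0.90), C3-H3 at 2.16 Å (0.01), O6-C9 at 1.96 Å (0.16). The point at 96% of that stretch is not the path's end: its energy stands 45.8 kcal/mol above the minimum at the product end of the path. The step comes out with a -1.1 kcal/mol reaction energy in electronic energy between the minima at the two ends of the path at B3LYP-D3(BJ)/def2-SVP in the gas phase.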